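Let us start with what is drawn on the board. The reactant is `C1COC([C@@H:5]2[CH:2]=[CH:7][CH:6]=[CH:8]2)O1`, a five-membered carbon ring. C5 is its one saturated ring atom. It carries the hydrogen H5 and, as its other substituent, a five-membered ring of three carbons and two oxygens, attached through the carbon that lies between the two oxygens. On either side of C5 sit C2 and C8, and the drawn double bonds are C2-C7 and C6-C8. In the product, `C1COC([C:5]2=[CH:2][CH:7]=[CH:6][CH2:8]2)O1`, the former H5 stands on C8, and C5 is an alkene carbon that still bears the oxygen-containing ring.

So the bookkeeping is short. H5-C8 forms and H5-C5 breaks. C5-C2 rises to a double bond, as does C7-C6. C2-C7 drops to a single bond, and so does C6-C8.

What would one expect with no numbers at hand? The forecaster pictured the hydrogen bridging its two carbons at the saddle point while the double bonds walk around the ring. The forecaster reasoned that a hydrogen shared by both carbons would make the breaking and the forming bond change in concert, and that the whole change should run in one continuous stage. It reasoned that the hydrogen should stand roughly midway for the cyclic reorganization to work, so the transition state was expected to be central. The forecaster thought the ring keeps the two termini close, so the shift should be fairly easy for a hydrogen migration, though it would still require stretching a carbon-hydrogen bond considerably. In the forecaster's view the substituent on C5 could not conjugate with the diene and would give the transition state no special help.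

Now we walk the path, and two conventions come first. For the energies, barriers are counted from the minimum at the reactant end of the path; unless something else is named they are given in electronic energy, in the gas phase, at B3LYP-D3(BJ)/def2-SVP. For the bonding, by bond order is meant the Wiberg bond order in the IAO basis, by charge the IAO charge.

We stop on the reactant side and look at how H5 stands between its two carbons: at 22% of the stretch of the path in which the bonds change the electronic energy at B3LYP-D3(BJ)/def2-SVP in the gas phase is 15.6 kcal/mol above the minimum at the reactant end of the path, with H5-C8 at 1.66 Å (bond order 0.11), H5-C5 at 1.15 Å (0.75).

Next we want the top of the climb. The calculation locates a 25.6 kcal/mol barrier in electronic energy above the minimum at the reactant end of the path at B3LYP-D3(BJ)/def2-SVP in the gas phase. On the same geometries the second functional yields a 26.0 kcal/mol barrier in electronic energy above the minimum at the reactant end of the path at ωB97M-V/def2-TZVP//B3LYP-D3(BJ)/def2-SVP in the gas phase. Concerning the height, the blind forecast of 26.0 kcal/mol for the barrier in electronic energy above the minimum at the reactant end of the path at B3LYP-D3(BJ)/def2-SVP in the gas phase came out 0.4 kcal/mol too high, which counts as a hit.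

Where does the top lie along the stretch? In the calculation the transition state lies at 51% of the stretch of the path in which the bonds change. The blind forecast that the transition state would be central holds: judged by how far the bond changes have come, the transition state is central.

Beyond the top we look at the same two contacts of H5 again: at 74% of the stretch of the path in which the bonds change the electronic energy at B3LYP-D3(BJ)/def2-SVP in the gas phase is 18.4 kcal/mol above the minimum at the reactant end of the path, with H5-C8 at 1.17 Å (bond order 0.72), H5-C5 at 1.57 Å (0.15).

What remains is how the two bonds to H5 share the stretch. For the bond being made, H5-C8 is half changed at 53% of the stretch of the path in which the bonds change, and for the bond being given up, H5-C5 is half changed at 50% of that stretch. On the sequence: the blind forecast that the two bonds would change together along the path is left without a verdict here. As to the shape of the path as a whole, the forecast that the path would run in one stage holds: along the path the bonds change in one stage.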